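`C[C@@:7](c1ccc(Br)cc1)([CH2:1][CH:9]=[CH2:4])[CH:6]=[CH2:5]`

Start with what you can see in the drawing. C7 is a quaternary carbon: it carries a methyl group, a para-bromophenyl ring, a vinyl group through C6 and C5, and an allyl group through C1, C9 and C4. C1 is a methylene group, C4 and C5 are the methylene ends of the two double bonds, and C6 and C9 each carry one hydrogen. Here is the step as drawn: `C[C@@:7](c1ccc(Br)cc1)([CH2:1][CH:9]=[CH2:4])[CH:6]=[CH2:5]>>C/[C:7](c1ccc(Br)cc1)=[CH:6]\[CH2:5][CH2:4][CH:9]=[CH2:1]`. As drawn, from left to right, this step is a Cope rearrangement.

Which bonds must change? C4-C5 forms and C1-C7 breaks. C9-C1 rises to a double bond, and so does C7-C6. C4-C9 drops to a single bond, and so does C6-C5. In the calculation the reacting atoms form a ring of six atoms at the transition state, a chair.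

What would you forecast from the structures alone? The forecaster reasoned that the new alkene at C7 would be more substituted and conjugated with the aryl ring. The forecaster expected a clearly exothermic step. Now the climb. The forecaster thought a bond to a quaternary carbon should be cheap to stretch. It reasoned that the aryl ring should also help at C7 in the transition state. The forecaster concluded that the barrier should sit somewhat below that of the unsubstituted case.

So how high is it? From here on, the level is ωB97M-V/def2-TZVP//B3LYP-D3(BJ)/def2-SVP in the gas phase, the energies are given in electronic energy and a barrier is counted from the reactant at its lowest located minimum, unless something else is named. The calculation arrives at a barrier of 36.6 kcal/mol at ωB97M-V/def2-TZVP//B3LYP-D3(BJ)/def2-SVP in the gas phase, in electronic energy, above the reactant at its lowest located minimum. The blind forecast of 30.0 kcal/mol for the barrier in electronic energy above the reactant at its lowest located minimum at ωB97M-V/def2-TZVP//B3LYP-D3(BJ)/def2-SVP in the gas phase came out 6.6 kcal/mol too low.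

Where do you start counting? The same saddle point, taken from a second zero, stands at a barrier of 34.0 kcal/mol at ωB97M-V/def2-TZVP//B3LYP-D3(BJ)/def2-SVP in the gas phase, in electronic energy, above the minimum at the reactant end of the path.

Now change the method. Level after level on the same structures (the saddle point and the minima on both sides, from B3LYP-D3(BJ)/def2-SVP), the barrier in electronic energy above the reactant at its lowest located minimum in the gas phase reads 28.7 kcal/mol at B3LYP-D3(BJ)/def2-SVP, 28.3 kcal/mol at B3LYP-D3(BJ)/def2-TZVP, 33.9 kcal/mol at M06-2X/6-31G(d), 30.4 kcal/mol at PBE0-D3(BJ)/def2-TZVP and 36.6 kcal/mol at ωB97M-V/def2-TZVP. Take three of these against the level of the geometry. In electronic energy in the gas phase, the change from B3LYP-D3(BJ)/def2-SVP to B3LYP-D3(BJ)/def2-TZVP//B3LYP-D3(BJ)/def2-SVP moves the barrier, counted from the reactant at its lowest located minimum, by 0.4 kcal/mol: the two values count as about the same. Next, in electronic energy in the gas phase, the change from B3LYP-D3(BJ)/def2-SVP to M06-2X/6-31G(d)//B3LYP-D3(BJ)/def2-SVP raises the barrier, counted from the reactant at its lowest located minimum, by 5.2 kcal/mol. And in electronic energy in the gas phase, the change from B3LYP-D3(BJ)/def2-SVP to PBE0-D3(BJ)/def2-TZVP//B3LYP-D3(BJ)/def2-SVP raises the barrier, counted from the reactant at its lowest located minimum, by 1.7 kcal/mol.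

What about a continuum around the molecule? Going from the gas phase to a conductor-like polarizable continuum model of acetonitrile at B3LYP-D3(BJ)/def2-SVP, in electronic energy, moves the barrier, counted from the reactant at its lowest located minimum, by 0.6 kcal/mol: the two values count as about the same. Next, going from the gas phase to a conductor-like polarizable continuum model of toluene at B3LYP-D3(BJ)/def2-SVP, in electronic energy, moves the barrier, counted from the reactant at its lowest located minimum, by 0.3 kcal/mol: the two values count as about the same. And going from the gas phase to the SMD (solvation model based on density) continuum model of toluene at B3LYP-D3(BJ)/def2-SVP, in electronic energy, moves the barrier, counted from the reactant at its lowest located minimum, by 0.6 kcal/mol: the two values count as about the same.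

Where does the step lead? The step has a reaction energy of -3.3 kcal/mol at ωB97M-V/def2-TZVP//B3LYP-D3(BJ)/def2-SVP in the gas phase, in electronic energy, between the reactant and the product, each at its lowest located minimum. The blind forecast of -11.0 kcal/mol for the reaction energy in electronic energy between the reactant and the product, each at its lowest located minimum at ωB97M-V/def2-TZVP//B3LYP-D3(BJ)/def2-SVP in the gas phase came out 7.7 kcal/mol too low. Its path has a reaction energy of -5.8 kcal/mol at ωB97M-V/def2-TZVP//B3LYP-D3(BJ)/def2-SVP in the gas phase, in electronic energy, between the minima at the two ends of the path. The same ends give a reaction energy of -8.5 kcal/mol at B3LYP-D3(BJ)/def2-SVP in the gas phase, in electronic energy, between the minima at the two ends of the path.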